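For the bonds that have to be made and broken, begin with the labelled drawing: `CC(C)(C)[C:2]#[N+:8][CH-:9][C:4](C)=[O:6]>>CC(C)(C)[c:2]1[o:6][c:4](C)[cH:9][n:8]1`. As drawn, from left to right, this step is a ring closure of a C-acyl nitrile ylide to an oxazole. One bond forms, C2-O6, and none breaks outright; the other changes are changes of order. The reactant is an open chain. C2 carries the tert-butyl group and is triple-bonded to N8, which holds the formal plus charge. N8 is joined to C9, a carbon with one hydrogen and the formal minus charge. C9 is joined to C4, the carbonyl carbon of an acetyl group, which carries a methyl group and a double bond to O6. C4-O6 drops to a single bond. C9-C4 rises to a double bond. C2-N8, triple in the reactant, is a double bond in the product. What is new in the product is the five-membered ring closed through O6, with no formal charge left on N8 or C9. Electronic energies in the gas phase, barriers from the reactant at its lowest located minimum; both levels on geometries from B3LYP-D3(BJ)/def2-SVP. 2.1 kcal/mol at B3LYP/def2-SVP, 1.4 kcal/mol at B3LYP-D3(BJ)/def2-SVP: this step's barrier moves by -0.7 kcal/mol between the two. In its class 53 steps are computed alike, median move -0.8 kcal/mol; eight of ten are found in the span from -1.3 kcal/mol to -0.2 kcal/mol: this step lies inside that span. For a next step of this class computed alike, add the class's median to its barrier at B3LYP/def2-SVP and allow 0.6 kcal/mol either way for the barrier at B3LYP-D3(BJ)/def2-SVP: no fewer than eight of ten counted steps lay within the allowance. If nothing is added, this step's barrier at B3LYP/def2-SVP is 0.7 kcal/mol off the one at B3LYP-D3(BJ)/def2-SVP; the class's median added gives a sum of 1.3 kcal/mol, 0.1 kcal/mol away: within the allowance. The 53 steps counted include this step.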